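What could the forecaster see? The two drawn structures, the list of changing bonds, the method and the medium. No energy, no length, no bond order. I start from the same place.

The reactant is `C[C:9](N)([OH:1])/[CH:6]=[CH:3]\N`. C9 bears a methyl group, an amino group and the hydroxyl oxygen O1. C9 is joined to C6, and C6 is doubly bonded to C3, which bears the second amino group. The product is `C[C:9]1(N)[CH:3](N)[CH:6]1[OH:1]`. There C9, C3 and C6 make a three-membered ring, and the hydroxyl group now stands on C6.

I go through the bonds. C9-O1 breaks. C6-O1 forms. C9-C3 forms and closes the ring. C6-C3 drops to a single bond. No second molecule takes part. The reacting atoms are O1, C9, C6 and C3, four of them in a ring at the transition state.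

Now the forecaster's reasoning. The forecaster pictured a hydroxyl shift to the neighbouring carbon coupled to ring closure in a single tightly bridged arrangement. It reasoned that the amino group on C9 could steady the carbon as its oxygen leaves, and that this would ease the stretching of that bond. It thought the amino group on C3 would polarise the double bond in the unhelpful sense for the closure onto C9. The forecaster argued that the alkene would have to twist and give up its conjugation with the nitrogen. A demanding climb was therefore expected. The forecaster judged that both new bonds would be partly made at the saddle point, and that the new carbon-carbon contact would be the longer of the two. The place of the transition state along the path was guessed as central.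

I turn to the optimised saddle point, geometry to begin with. It carries a single imaginary frequency of 369i cm-1. As for what moves in that mode, C6-O1 makes up 96% of the stretching of the three forming and breaking bonds in the imaginary mode.

I take the ring-closing contact. The saddle point has C9-C3 at 2.46 Å at the transition state. The forecast of 2.05 Å for C9-C3 was 0.41 Å too short. For scale, the finished ring shows C9-C3 at 1.54 Å at the product end of the path.

Next the oxygen's new bond. The structure has C6-O1 at 1.74 Å at the transition state. On this distance: the forecast of 1.95 Å for C6-O1 was 0.21 Å too long. The oxygen's old bond can be set beside it: C6-O1 at the transition state, 1.74 Å, is shorter than C9-O1, 2.29 Å.

Now the energy. A convention is needed: energies are given in electronic energy at ωB97M-V/def2-TZVP//B3LYP-D3(BJ)/def2-SVP in the gas phase, unless something else is named, and a barrier is counted from the minimum at the reactant end of the path. The climb from `CC(N)(O)/C=C\N` to the saddle point is a barrier in electronic energy above the minimum at the reactant end of the path at ωB97M-V/def2-TZVP//B3LYP-D3(BJ)/def2-SVP in the gas phase that comes to 66.5 kcal/mol. The blind forecast of 52.0 kcal/mol for the barrier in electronic energy above the minimum at the reactant end of the path at ωB97M-V/def2-TZVP//B3LYP-D3(BJ)/def2-SVP in the gas phase was 14.5 kcal/mol too low. The way across to `CC1(N)C(N)C1O` ends with a reaction energy in electronic energy between the minima at the two ends of the path at ωB97M-V/def2-TZVP//B3LYP-D3(BJ)/def2-SVP in the gas phase that comes to 16.7 kcal/mol.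

How far has each bond come at the top? One note on the measure: the bond orders are of Wiberg's kind, in the IAO basis and the charges are IAO charges, at B3LYP-D3(BJ)/def2-SVP. I go bond by bond. C9-O1 has made 92% of its change in bond order at the transition state. C6-O1 has made 48% of its change in bond order. C9-C3 has made 11% of its change in bond order. The calculation also finds C6-C3 with a bond order of 1.38. On the sequence, along the path C9-O1 changes before C9-C3, and along the path C6-O1 changes before C9-C3. The path runs in one stage.

I check the charges on the oxygen and on the ring-closing carbon. O1 goes from O1 with a charge of -0.57 e at the reactant end of the path to O1 with a charge of -0.72 e at the transition state. C3 goes from C3 with a charge of -0.02 e at the reactant end of the path to C3 with a charge of -0.29 e at the transition state.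

One question remains, where the saddle point stands on the path. On average the three forming and breaking bonds stand at 50% of their change in bond order. On that placement, the blind forecast that the transition state would be central holds: the transition state is central.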